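Start with the two molecules as drawn, `Cc1ccc([N:8]=[N+:7]=[N-:9])cc1` and `C1[CH:1]=[CH:3]1`. On the nitrogen chain, N8 carries a benzene ring with a methyl group at the para position, N7 is the middle nitrogen with the formal plus charge, and N9 is the end nitrogen with the formal minus charge and no group on it. On the carbon partner, C1 and C3 share the double bond, each carries one hydrogen, and both are tied to the same methylene carbon, so the three carbons make a three-membered ring. What do these two become? Look at the right-hand side, `Cc1ccc([N:8]2[N:7]=[N:9][C@@H:3]3C[C@H:1]23)cc1`. Read the changes off: N8-C1 forms, N9-C3 forms, C1-C3 drops to a single bond and N8-N7 drops to a single bond. As drawn, from left to right, this step is a 1,3-dipolar cycloaddition of an azide to an alkene.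

Where was the geometry found? The saddle point and the minima on both sides were optimised at B3LYP-D3(BJ)/def2-SVP in the gas phase, and at the saddle point the reacting atoms N8, N7, N9, C3 and C1 form a ring of five atoms. Every other level here is a single point on those structures. Two questions stand open for you. How high is the barrier at each level, and how large is the reaction energy? And how far does each level stand from the geometry's own level?

One convention for all that comes: barriers are counted from the separated molecules; unless something else is named they are given in electronic energy, in the gas phase, at B3LYP-D3(BJ)/def2-SVP. For the starting number, the calculation gives an 8.9 kcal/mol barrier in electronic energy above the separated molecules at B3LYP-D3(BJ)/def2-SVP in the gas phase. The step as a whole carries a reaction energy of -53.9 kcal/mol in electronic energy between the separate, relaxed molecules of the two sides at B3LYP-D3(BJ)/def2-SVP in the gas phase.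

Now the other levels, one after another. Take B3LYP/6-31G(d). You find a 13.3 kcal/mol barrier in electronic energy above the separated molecules at B3LYP/6-31G(d)//B3LYP-D3(BJ)/def2-SVP in the gas phase. And the reaction energy? The step comes with a reaction energy of -50.1 kcal/mol in electronic energy between the separate, relaxed molecules of the two sides at B3LYP/6-31G(d)//B3LYP-D3(BJ)/def2-SVP in the gas phase. Going from B3LYP-D3(BJ)/def2-SVP to B3LYP/6-31G(d)//B3LYP-D3(BJ)/def2-SVP, in electronic energy in the gas phase, raises the barrier, counted from the separated molecules, by 4.3 kcal/mol.

Keep the basis set and change the functional. What is the barrier now? This single point delivers a 12.6 kcal/mol barrier in electronic energy above the separated molecules at M06-2X/6-31G(d)//B3LYP-D3(BJ)/def2-SVP in the gas phase. For the whole step you have a reaction energy of -59.7 kcal/mol in electronic energy between the separate, relaxed molecules of the two sides at M06-2X/6-31G(d)//B3LYP-D3(BJ)/def2-SVP in the gas phase. Going from B3LYP-D3(BJ)/def2-SVP to M06-2X/6-31G(d)//B3LYP-D3(BJ)/def2-SVP, in electronic energy in the gas phase, raises the barrier, counted from the separated molecules, by 3.7 kcal/mol.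

Then another functional, ωB97X-D/def2-SVP. The saddle point comes out with a 12.9 kcal/mol barrier in electronic energy above the separated molecules at ωB97X-D/def2-SVP//B3LYP-D3(BJ)/def2-SVP in the gas phase. The two sides of the step are separated by a reaction energy of -60.8 kcal/mol in electronic energy between the separate, relaxed molecules of the two sides at ωB97X-D/def2-SVP//B3LYP-D3(BJ)/def2-SVP in the gas phase. Going from B3LYP-D3(BJ)/def2-SVP to ωB97X-D/def2-SVP//B3LYP-D3(BJ)/def2-SVP, in electronic energy in the gas phase, raises the barrier, counted from the separated molecules, by 3.9 kcal/mol.

Last, the same functional with another basis set. What do you get? The calculation has a 13.9 kcal/mol barrier in electronic energy above the separated molecules at ωB97X-D/6-311+G(d,p)//B3LYP-D3(BJ)/def2-SVP in the gas phase. The whole step stands at a reaction energy of -57.1 kcal/mol in electronic energy between the separate, relaxed molecules of the two sides at ωB97X-D/6-311+G(d,p)//B3LYP-D3(BJ)/def2-SVP in the gas phase. Going from B3LYP-D3(BJ)/def2-SVP to ωB97X-D/6-311+G(d,p)//B3LYP-D3(BJ)/def2-SVP, in electronic energy in the gas phase, raises the barrier, counted from the separated molecules, by 5.0 kcal/mol.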